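`Clc1ccc([N:6]=[N+:8]=[N-:4])cc1.CO[CH:2]=[CH2:9]`

What does replacing the methoxy group on C2 by a formyl group do to the barrier of this azide cycloaddition and to its transition state?

As drawn, the methoxy member is `Clc1ccc([N:6]=[N+:8]=[N-:4])cc1.CO[CH:2]=[CH2:9]>>CO[C@H:2]1[N:4]=[N:8][N:6](c2ccc(Cl)cc2)[CH2:9]1`, and the formyl member is `Clc1ccc([N:6]=[N+:8]=[N-:4])cc1.O=C[CH:2]=[CH2:9]>>O=C[C@H:2]1[N:4]=[N:8][N:6](c2ccc(Cl)cc2)[CH2:9]1`. In both, the chlorinated aryl ring sits on N6, N4 is the terminal nitrogen of the azide and C9 is the methylene end of the alkene. The varied group sits on C2, an atom that gains a bond: the methoxy oxygen or the formyl carbon is bonded straight to it. Two bonds form, N6-C9 and N4-C2, and C9-C2 and N6-N8 drop to single bonds. The product holds a ring of five atoms.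

From these structures the forecaster reasoned that the formyl group would draw electron density out of the alkene. It expected N4 to head for C2 in a matched polarization that would stabilize the transition state. The forecaster thought that the methoxy group would donate into the alkene and, mistakenly, that this would leave C2 electron-rich; such donation in fact enriches the far carbon, C9. From that mistaken premise it reasoned that sending N4 to C2 would be a mismatch. The forecaster concluded that the formyl member should have the lower barrier and guessed a size for the gap.

Unless something else is named, an energy here is an electronic energy at ωB97M-V/def2-TZVP on geometries from B3LYP-D3(BJ)/def2-SVP in the gas phase and a barrier is counted from the separated molecules. The blind forecast that the formyl member would have the lower barrier holds: the barrier in electronic energy above the separated molecules at ωB97M-V/def2-TZVP//B3LYP-D3(BJ)/def2-SVP in the gas phase for the methoxy member, 23.7 kcal/mol, is higher than that for the formyl member, 16.8 kcal/mol. On the size of the difference, the blind forecast of 4.0 kcal/mol for the gap by which the formyl member would lie below the other, both barriers taken in electronic energy above the separated molecules at ωB97M-V/def2-TZVP//B3LYP-D3(BJ)/def2-SVP in the gas phase, came out 2.9 kcal/mol too small. Going from the formyl group to the methoxy group on C2, the barrier in electronic energy above the separated molecules at ωB97M-V/def2-TZVP//B3LYP-D3(BJ)/def2-SVP in the gas phase of the methoxy member lies 6.9 kcal/mol above that of the formyl member.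

Charges are IAO charges and bond orders are Wiberg bond orders in the IAO basis, at B3LYP-D3(BJ)/def2-SVP. In the calculation, the transition state is early in both members. The varied group stands on C2. The bond to look at then is N4-C2, the new bond at that carbon. In the optimised structures, N4-C2 at the transition state of the formyl member, 2.25 Å, is longer than that bond at the transition state of the methoxy member, 2.16 Å. The other new bond closes at the methylene end: N6-C9 at the transition state of the formyl member, 2.04 Å, is shorter than that bond at the transition state of the methoxy member, 2.12 Å. Within each member, N6-C9 at the transition state of the formyl member, 2.04 Å, is shorter than N4-C2, 2.25 Å, and N6-C9 at the transition state of the methoxy member, 2.12 Å, is shorter than N4-C2, 2.16 Å.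

For the atom that bears the varied group, the charge on C2 at the transition state of the formyl member, -0.22 e, is more negative than that at the transition state of the methoxy member, 0.06 e. At the methylene end, the charge on C9 at the transition state of the methoxy member, -0.28 e, is more negative than that at the transition state of the formyl member, -0.20 e. On the two azide ends, the charge on N4 at the transition state of the formyl member, -0.13 e, is more positive than that at the transition state of the methoxy member, -0.19 e, and the charge on N6 at the transition state of the formyl member, -0.14 e, is more positive than that at the transition state of the methoxy member, -0.17 e. Where the step ends, the reaction energy in electronic energy between the separate, relaxed molecules of the two sides at ωB97M-V/def2-TZVP//B3LYP-D3(BJ)/def2-SVP in the gas phase for the methoxy member, -29.2 kcal/mol, is lower than that for the formyl member, -28.0 kcal/mol.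

Does the N4-C2 distance at the transition state go along with the barrier in this pair?

In this pair the lower barrier in electronic energy above the separated molecules at ωB97M-V/def2-TZVP//B3LYP-D3(BJ)/def2-SVP in the gas phase goes with the longer N4-C2 distance at the transition state.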